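Start with `CSc1c[c:3]([O:11][CH2:4][CH:10]=[CH2:1])[cH:2][cH:5][cH:6]1`. An allyl group hangs on the ether oxygen O11, which sits on ring carbon C3. Next to C3 is C2, a ring carbon bearing only hydrogen, and the methylthio group stands on the ring carbon opposite C2. In the product `CSC1=C[C:3](=[O:11])[C@@H:2]([CH2:1][CH:10]=[CH2:4])[CH:5]=[CH:6]1` the allyl group has moved onto C2, bound now through C1, its double bond has shifted from C1-C10 to C10-C4, and O11 has become a carbonyl oxygen. So C2-C1 forms and O11-C4 breaks, in the same step, through a chair of six atoms: O11, C4, C10, C1, C2 and C3.

The forecaster reasoned that the carbon-oxygen bond would have to stretch a good way while the new carbon-carbon bond was still weak. It also expected the ring to give up some of its aromatic stabilisation already at the saddle point. The forecaster thought that these two costs would put the barrier above that of a plain aliphatic shift of this type. The methylthio group was expected to feed its lone pair into the emerging dienone and trim the barrier slightly. For the reaction energy, the forecaster argued that a strong carbonyl bond and a new carbon-carbon bond would outweigh the lost aromatic stabilisation and ether bond, and it thought that the methylthio group would help the dienone further.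

Now the convention for the energies: barriers are counted from the reactant at its lowest located minimum; unless something else is named they are given in electronic energy, in the gas phase, at ωB97M-V/def2-TZVP//B3LYP-D3(BJ)/def2-SVP. For the climb to the saddle point the calculation gives a 39.0 kcal/mol barrier in electronic energy above the reactant at its lowest located minimum at ωB97M-V/def2-TZVP//B3LYP-D3(BJ)/def2-SVP in the gas phase. On that height, the blind forecast of 32.0 kcal/mol for the barrier in electronic energy above the reactant at its lowest located minimum at ωB97M-V/def2-TZVP//B3LYP-D3(BJ)/def2-SVP in the gas phase came out 7.0 kcal/mol too low. Across the whole step, reactant to dienone, the blind forecast of -8.0 kcal/mol for the reaction energy in electronic energy between the separate, relaxed molecules of the two sides at ωB97M-V/def2-TZVP//B3LYP-D3(BJ)/def2-SVP in the gas phase came out 13.4 kcal/mol too low.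

That barrier is one of several correct ways to quote this saddle point. Beginning with vibrations, going from electronic energy to electronic energy with zero-point energy at B3LYP-D3(BJ)/def2-SVP in the gas phase lowers the barrier, counted from the reactant at its lowest located minimum, by 1.4 kcal/mol. With the thermal terms included, going from electronic energy to enthalpy at B3LYP-D3(BJ)/def2-SVP in the gas phase lowers the barrier, counted from the reactant at its lowest located minimum, by 1.7 kcal/mol. The free energy of activation is the gap in free energy between saddle point and reactant, the quantity that enters a rate expression. Here going from electronic energy to free energy (harmonic, 1 atm) at B3LYP-D3(BJ)/def2-SVP in the gas phase moves the barrier, counted from the reactant at its lowest located minimum, by 0.2 kcal/mol, which counts as about the same. Handling the soft vibrations after Grimme leaves a 38.3 kcal/mol barrier in free energy (low modes after Grimme, 1 atm) above the reactant at its lowest located minimum at ωB97M-V/def2-TZVP//B3LYP-D3(BJ)/def2-SVP in the gas phase, and the change of standard state yields a 38.3 kcal/mol barrier in free energy (low modes after Grimme, 1 M) above the reactant at its lowest located minimum at ωB97M-V/def2-TZVP//B3LYP-D3(BJ)/def2-SVP in the gas phase.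

The method can be varied as well: with the saddle point and the minima on both sides kept as optimised at B3LYP-D3(BJ)/def2-SVP, the barrier in electronic energy above the reactant at its lowest located minimum in the gas phase comes to 33.1 kcal/mol at B3LYP-D3(BJ)/def2-SVP, 34.5 kcal/mol at B3LYP/6-31G(d), 31.1 kcal/mol at B3LYP-D3(BJ)/6-31G(d), 30.8 kcal/mol at B3LYP-D3(BJ)/def2-TZVP and 39.0 kcal/mol at ωB97M-V/def2-TZVP. Against the geometry's own method, going from B3LYP-D3(BJ)/def2-SVP to B3LYP-D3(BJ)/def2-TZVP//B3LYP-D3(BJ)/def2-SVP, in electronic energy in the gas phase, lowers the barrier, counted from the reactant at its lowest located minimum, by 2.3 kcal/mol.

Now the surroundings. For the polar medium, going from the gas phase to the SMD (solvation model based on density) continuum model of acetonitrile at B3LYP-D3(BJ)/def2-SVP, in electronic energy, moves the barrier, counted from the reactant at its lowest located minimum, by 0.9 kcal/mol, which counts as about the same. For the other, going from the gas phase to the SMD (solvation model based on density) continuum model of toluene at B3LYP-D3(BJ)/def2-SVP, in electronic energy, moves the barrier, counted from the reactant at its lowest located minimum, by 0.6 kcal/mol, which counts as about the same.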